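`CC[C:3]#[N+:2][CH2-:4].C[C:7]#[C:5]C(F)(F)F>>CC[C:3]1=[N:2][CH2:4][C:7](C)=[C:5]1C(F)(F)F`

`CC[C:3]#[N+:2][CH2-:4].CO[C:5]#[C:7]C>>CC[C:3]1=[N:2][CH2:4][C:7](C)=[C:5]1OC`

The two reactions shown share their class: either one, taken from left to right as drawn, is a 1,3-dipolar cycloaddition of a nitrile ylide to an alkyne.

The trifluoromethyl member carries a trifluoromethyl group on C5 where the methoxy member carries a methoxy group, and that is the one change between the two structures. On the left-hand side of each member stand two separate molecules. One is the nitrile ylide, with an ethyl group on C3, a formal positive charge on N2 and a formal negative charge on the methylene end C4. The other is an alkyne whose triple bond joins C5 to C7, with a methyl group on C7. On the right-hand side stands one molecule with a five-membered ring. Its ring atoms are C3, N2, C4, C7 and C5, in that sequence, and the formal charges of the left-hand side are gone. Two bonds are new on the right-hand side of both members: C3-C5 forms and C4-C7 forms. No connection between labelled atoms is lost outright. C5-C7, triple on the left-hand side, drops to a double bond, and the carbon-nitrogen triple bond of the ylide stands as a double bond in the ring. The varied group stands directly on C5, an atom whose bonds change, on each side: on an alkyne carbon at the left, on the ring carbon bonded to C3 at the right. Its point of attachment to C5 is carbon in the trifluoromethyl member and oxygen in the methoxy member.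

A difference of 1.0 kcal/mol or less is too close to call; above that, the lower reaction energy is the more negative or less positive one; what is compared throughout is the electronic reaction energy at B3LYP-D3(BJ)/def2-SVP; for both members the reaction energy is taken between the separate, relaxed molecules of the two sides, right-hand side less left-hand side; the four numbers rest on the structures optimised in the gas phase.

The reaction energies in the gas phase are -97.2 kcal/mol (the trifluoromethyl member) and -99.1 kcal/mol (the methoxy member): the methoxy member is lower in reaction energy by 1.9 kcal/mol.

For the reaction energy in a conductor-like polarizable continuum model of acetonitrile the calculation returns -96.3 kcal/mol for the trifluoromethyl member and -98.1 kcal/mol for the methoxy member; the difference comes to 1.8 kcal/mol, and the lower value belongs to the methoxy member.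

On paper, the methoxy member's reaction forwards and the trifluoromethyl member's backwards add up to an exchange, whose energy is the methoxy member's reaction energy less the trifluoromethyl member's.

Between the gas phase and the conductor-like model of acetonitrile the shifts in reaction energy are +0.9 kcal/mol for the trifluoromethyl member, +1.0 kcal/mol for the methoxy member; with its sign, the difference is -1.9 kcal/mol before and -1.8 kcal/mol after the change, 0.1 kcal/mol apart.

From 305 reactions of this class 330 pairs were formed and counted: 0.3 kcal/mol is the median size of a difference's change, 1.0 kcal/mol that of a reaction energy's shift; in eight pairs out of ten the change is 0.6 kcal/mol or less; ranking is possible in the gas phase for 193 pairs: in the conductor-like model of acetonitrile the ranking comes out the same in 177, opposite in none, too close to call in 16; this pair is one of the pairs counted for the class.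

In the case of one more pair from this class, take the difference in the conductor-like model of acetonitrile to be its value in the gas phase: within 0.6 kcal/mol of that value eight times out of ten; in 177 of the 193 ranked pairs the lower member stays the same; single reaction energies are shifted at least twice as much, 1.0 kcal/mol against 0.3 kcal/mol in the median; what is measured is the change of medium, not the error of the continuum model.

For this pair the rule is off by 0.1 kcal/mol, a miss within the 0.6 kcal/mol that covers eight pairs in ten; and the methoxy member keeps the lower reaction energy from the gas phase to the conductor-like model of acetonitrile.

How often such an estimate holds was counted on some computed cases of the class; for further cases it may hold less often.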